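On seeing the structures, the forecaster thought of a shift of a carbon group across a carbon-carbon double bond. The reactant is `[H]/N=C(/N)[CH2:5]/[C:3]([OH:2])=[CH:7]/C` and the product is `[H]/N=C(/N)[CH2:5][CH:7](C)/[C-:3]=[O+:2]/[H]`. The methylene carbon C5 carries the amidine unit. In the reactant it is bonded to C3, the alkene carbon that bears the hydroxyl group. In the product it is bonded to C7, the alkene carbon that bears the methyl group. C5-C3 breaks and C5-C7 forms, and C5, C3 and C7 make up a ring of three atoms at the transition state.

Where on the path would the saddle point lie? The forecaster reasoned that the product, a carbene only partly steadied by its hydroxyl group, should cost much energy relative to the enol. From this the forecaster concluded that the transition state would look like the product and would be late.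

What would that mean for the two bonds to C5? The forecaster pictured C5 bridging C3 and C7. It expected the breaking bond to be strongly stretched, and it expected the forming bond to be already close to its final length.

How high would the barrier be? The forecaster reasoned that the oxygen lone pair would push toward C3 as the old bond lengthens. It thought that this help would ease the shift, but that the carbene would still be costly. A very demanding climb was therefore expected.

Now the geometry of the saddle point. The calculation gives 1.94 Å for C5-C7 and 1.90 Å for C5-C3 at the transition state. For reference, it gives a C5-C3 distance of 1.51 Å at the reactant end of the path, and a C5-C7 distance of 1.54 Å at the product end of the path.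

How far have the bonds changed there? Here by bond order is meant the Wiberg bond order in the IAO basis, by charge the IAO charge, at B3LYP-D3(BJ)/def2-SVP. By that count, C5-C7 has made 49% of its change in bond order at the transition state, and C5-C3 has made 53% of its change in bond order. The calculation also gives a synchronicity of 0.96 at the transition state, and along the path the bonds change in one stage.

What does the climb cost? For the convention, energies are given in electronic energy at ωB97M-V/def2-TZVP//B3LYP-D3(BJ)/def2-SVP in the gas phase, unless something else is named, and a barrier is counted from the minimum at the reactant end of the path. The calculation gives a 76.6 kcal/mol barrier in electronic energy above the minimum at the reactant end of the path at ωB97M-V/def2-TZVP//B3LYP-D3(BJ)/def2-SVP in the gas phase. The product end lies at a reaction energy of 45.7 kcal/mol in electronic energy between the minima at the two ends of the path at ωB97M-V/def2-TZVP//B3LYP-D3(BJ)/def2-SVP in the gas phase.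

The verdicts come item by item. On the forming bond: the blind forecast of 1.72 Å for C5-C7 at the transition state came out 0.22 Å too short. On the breaking bond: the forecast of 2.00 Å for C5-C3 came out 0.10 Å too long, which counts as a hit. On the place of the saddle point: the blind forecast that the transition state would be late does not hold: the saddle point is central. On the barrier: the blind forecast of 68.0 kcal/mol for the barrier in electronic energy above the minimum at the reactant end of the path at ωB97M-V/def2-TZVP//B3LYP-D3(BJ)/def2-SVP in the gas phase came out 8.6 kcal/mol too low.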